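What sits on or next to the reacting atoms of `C[C:8](/[CH:1]=[C:2](/c1cccc(C(F)(F)F)c1)[CH:9]=[CH2:3])=[C:4]=O`? One end of the chain is a ketene: C4 bears the oxygen and is doubly bonded to C8, and C8 carries a methyl group. The other end is a terminal methylene, C3, doubly bonded to C9, which bears one hydrogen. Between these two ends, C1 bears one hydrogen and C2 carries the aryl group, a phenyl ring with a trifluoromethyl group meta to its point of attachment.

What happens to this chain as drawn? The whole reaction is `C[C:8](/[CH:1]=[C:2](/c1cccc(C(F)(F)F)c1)[CH:9]=[CH2:3])=[C:4]=O>>C[C:8]1=[CH:1][C:2](c2cccc(C(F)(F)F)c2)=[CH:9][CH2:3][C:4]1=O`.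

As drawn, from left to right, this step is a six-electron ring closure of a dienylketene to a cyclohexa-2,4-dienone.

Which bond is new? C4-C3 forms, and it joins the two ends of the chain. It is the one bond that forms as drawn, and none breaks outright.

Which bonds change their order? C8-C1 rises to a double bond, and C2-C9 rises to a double bond. C4-C8 drops to a single bond, C1-C2 drops to a single bond, and C9-C3 drops to a single bond. The carbon-oxygen double bond on C4 stays as drawn, and every hydrogen stays on its carbon, so the product is an isomer of the reactant.

What is new in `C[C:8]1=[CH:1][C:2](c2cccc(C(F)(F)F)c2)=[CH:9][CH2:3][C:4]1=O`? A six-membered carbon ring, closed by C4-C3. C4 is now a ring ketone carbon, bonded to C3 and C8, and C3 is a ring methylene. The methyl group on C8 and the aryl group on C2 now stand on ring carbons.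

On geometries from B3LYP-D3(BJ)/def2-SVP throughout: electronic energies in the gas phase, with barriers from the minimum at the reactant end of the path.

From B3LYP-D3(BJ)/def2-SVP to B3LYP-D3(BJ)/def2-TZVP this step's barrier goes from 6.4 kcal/mol to 7.4 kcal/mol: by +1.0 kcal/mol.

In its class, 44 steps computed alike, the same change comes to +1.0 kcal/mol in the median and to between +0.9 kcal/mol and +1.2 kcal/mol in eight of ten: this step lies inside that span.

Add the class's median to a barrier at B3LYP-D3(BJ)/def2-SVP: in eight of ten or more of these steps the sum lay within 0.2 kcal/mol of the barrier at B3LYP-D3(BJ)/def2-TZVP; on a next step of the class allow for as much.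

For this step too the sum came within the allowance: 7.4 kcal/mol, 0.0 kcal/mol from its barrier at B3LYP-D3(BJ)/def2-TZVP.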